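Faced with `CO[CH3:5].[O:4]=[CH2:6]>>CO[CH2:5][CH2:6][OH:4]`, the forecaster thought of a saturated carbon-hydrogen bond being added across a carbonyl double bond. Partner A is `CO[CH3:5]`, which bears H5 and C5, and partner B is `[CH2:6]=[O:4]`, which bears O4 and C6. The drawing fixes the bookkeeping: C5 is a carbon on the ether oxygen and bears H5, while C6 is the carbonyl carbon, double-bonded to O4. C5-H5 breaks, C5-C6 and O4-H5 form, and C6-O4 drops to a single bond.

The forecaster reasoned that the ether side offers no pi bond to relay electrons. It concluded that C5, H5, O4 and C6 would have to rearrange within a single four-membered cyclic transition state. The forecaster judged four-centre additions of this kind to be costly. In the forecaster's view the ring would bend the arrangement around the travelling hydrogen away from the collinear line that good overlap needs. The carbonyl pi bond should also be broken with little compensating bonding in place. The orbital phases were expected to work against delivering the hydrogen alongside the new carbon-carbon bond. The forecaster inferred that a large part of the carbon-hydrogen bond energy would be paid before the product began to form.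

Two features were expected to soften this. The lone pair of the neighbouring ether oxygen should weaken the carbon-hydrogen bond next to it and should help C5 carry partial positive or radical character. The carbonyl partner should be as reactive as such partners come, with no donors on C6. The forecaster judged that these effects would bring the barrier somewhat below that of an unactivated alkane, and that it would stay well above anything a catalysed or stepwise route would need.

For the geometry, the hydrogen was expected to sit roughly midway between carbon and oxygen. The forecaster assumed that the carbon-carbon bond would still be long, since its formation should trail the hydrogen shift in a ring of this kind. It concluded that both forming bonds would be partly developed and the carbonyl not yet single, and that the transition state would be central.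

Now the calculation. The optimised structure carries a single imaginary frequency of 2027i cm-1, and along the path the bonds change in one stage. Which atoms move in that mode? C5-H5 makes up 56% of the stretching of the three forming and breaking bonds in the imaginary mode, and O4-H5 makes up 43% of the stretching of the three forming and breaking bonds in the imaginary mode. C5-C6 makes up 0% of the stretching of the three forming and breaking bonds in the imaginary mode.

The geometry comes next. For the carbon-carbon contact the calculation has C5-C6 measuring 2.00 Å at the transition state; the forecast of 2.05 Å for C5-C6 is 0.05 Å longer than the calculated value and counts as a hit. The reference for this bond is C5-C6 measuring 1.52 Å at the product end of the path. Across the ring the optimised structure has O4-H5 measuring 1.35 Å at the transition state. The forecast of 1.30 Å for O4-H5 is 0.05 Å shorter than the calculated value and counts as a hit. Its reference is O4-H5 measuring 0.97 Å at the product end of the path. The bond that is given up shows C5-H5 measuring 1.11 Å at the reactant end of the path and C5-H5 measuring 1.45 Å at the transition state.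

How far has each bond come? Here by bond order is meant the Wiberg bond order in the IAO basis, by charge the IAO charge. The two forming bonds carry a C5-C6 bond order of 0.41 at the transition state and an O4-H5 bond order of 0.23. The two remaining bonds of the ring carry a C5-H5 bond order of 0.23 and a C6-O4 bond order of 1.15. Counted against the whole change of each bond, C5-C6 has made 41% of its change in bond order, and O4-H5 has made 27% of its change in bond order. C5-H5 has made 76% of its change in bond order. On average the three forming and breaking bonds stand at 48% of their change in bond order. The blind forecast that the transition state would be central holds: this is a central transition state.

The charges can be read in pairs, atom by atom. The migrating hydrogen runs from 0.11 e on H5 at the reactant end of the path to 0.39 e on H5 at the transition state. The carbonyl oxygen runs from -0.34 e on O4 at the reactant end of the path to -0.62 e on O4 at the transition state. The carbonyl carbon runs from 0.15 e on C6 at the reactant end of the path to 0.05 e on C6 at the transition state. The ether carbon runs from -0.17 e on C5 at the reactant end of the path to -0.17 e on C5 at the transition state.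

That leaves the energies, and barriers are counted from the complex of the two partners; unless something else is named they are given in electronic energy, in the gas phase, at B3LYP-D3(BJ)/def2-SVP. The frontier orbitals of the two partners come first. Partner A has the HOMO of partner A at -7.0 eV and the LUMO of partner A at 1.6 eV. Partner B has the HOMO of partner B at -7.4 eV and the LUMO of partner B at -1.3 eV. Between them, the gap from the HOMO of partner A to the LUMO of partner B, 5.7 eV, is smaller than the gap from the HOMO of partner B to the LUMO of partner A, 9.0 eV.

Bringing the partners into shape is the price of reaching the ring geometry: the electronic distortion energy of partner A at B3LYP-D3(BJ)/def2-SVP in the gas phase, 35.7 kcal/mol, is larger than that of partner B, 19.5 kcal/mol. Over the whole step the calculation arrives at a reaction energy in electronic energy between the minima at the two ends of the path at B3LYP-D3(BJ)/def2-SVP in the gas phase that comes to -17.8 kcal/mol. The climb to the saddle point comes out as a barrier in electronic energy above the complex of the two partners at B3LYP-D3(BJ)/def2-SVP in the gas phase that comes to 76.7 kcal/mol. The blind forecast of 70.0 kcal/mol for the barrier in electronic energy above the complex of the two partners at B3LYP-D3(BJ)/def2-SVP in the gas phase lies 6.7 kcal/mol under the calculated value.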